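What can be read off the structures before any number is trusted? Begin with the groups on the reacting atoms. The nitrone `CC/[CH:8]=[N+:5](/C)[O-:1]` has an ethyl group and a hydrogen on C8, and C8 is double-bonded to N5. N5 carries a methyl group and the positive formal charge, and O1, bonded to N5, carries the negative formal charge. The alkyne `FC[C:2]#[CH:3]` has the fluoromethyl group on C2 and a lone hydrogen on C3, and a triple bond joins these two carbons.

C8 and O1 must each find one alkyne carbon, and the drawing allows two pairings. The substituted carbon at oxygen path runs as `CC/[CH:8]=[N+:5](/C)[O-:1].FC[C:2]#[CH:3]>>CC[C@@H:8]1[N:5](C)[O:1][C:2](CF)=[CH:3]1`. Here C8-C3 forms and O1-C2 forms, and the product is `CC[C@H]1C=C(CF)ON1C`. The substituted carbon at carbon path runs as `CC/[CH:8]=[N+:5](/C)[O-:1].FC[C:2]#[CH:3]>>CC[C@@H:8]1[N:5](C)[O:1][CH:3]=[C:2]1CF`. Here C8-C2 forms and O1-C3 forms, and the product is `CC[C@H:8]1[C:2](CF)=[CH:3][O:1][N:5]1C`. Each product holds a ring of five atoms, and on either path C8-N5 drops to a single bond and C2-C3 drops to a double bond. The same molecules, the same kinds of bond: what, then, could tell the two pairings apart?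

The forecaster reasoned that the weakly donating ethyl and methyl groups would make the nitrone electron-rich at oxygen. The forecaster expected that the filled orbital of the nitrone would meet the empty orbital of the alkyne. The forecaster thought that this empty orbital would have its largest coefficient on C3. It reasoned that O1 would then bond to C2 and C3 to C8, but this runs the orbital rule backwards, since matching the largest coefficients would join O1 to C3. The forecaster judged that the fluoromethyl group would be too weakly withdrawing to reverse this polarization, but probably mistook the direction of the effect, as a withdrawing group on C2 tends to enlarge the empty orbital's coefficient on C3. The forecaster argued that the fluoromethyl group would also sit more comfortably beside O1 than beside C8 with its ethyl group. The forecaster expected that the substituted carbon at oxygen path would have the lower barrier.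

Any barrier needs its terms fixed: unless something else is named, an energy here is an electronic energy at ωB97M-V/def2-TZVP on geometries from B3LYP-D3(BJ)/def2-SVP in the gas phase and a barrier is counted from the separated molecules. The blind forecast that the substituted carbon at oxygen path would have the lower barrier does not hold: the barrier in electronic energy above the separated molecules at ωB97M-V/def2-TZVP//B3LYP-D3(BJ)/def2-SVP in the gas phase on the substituted carbon at oxygen path, 10.5 kcal/mol, and that on the substituted carbon at carbon path, 10.7 kcal/mol, are about the same.

How wide is the gap, exactly? The barrier in electronic energy above the separated molecules at ωB97M-V/def2-TZVP//B3LYP-D3(BJ)/def2-SVP in the gas phase of the substituted carbon at carbon path and that of the substituted carbon at oxygen path lie 0.2 kcal/mol apart, which counts as about the same. What may be said of the two paths from this gap? The substituted carbon at oxygen path and the substituted carbon at carbon path lie too close to name a winner.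

A pair of barriers still leaves the saddle points themselves unexamined, and the new bonds are the next thing to inspect. The bond orders are of Wiberg's kind, in the IAO basis, at B3LYP-D3(BJ)/def2-SVP. Where do the two new bonds stand on the substituted carbon at oxygen path? C8-C3 stands at 36% of its change in bond order at the transition state of the substituted carbon at oxygen path, and O1-C2 stands at 25% of its change in bond order. The same question goes to the other path. C8-C2 stands at 29% of its change in bond order at the transition state of the substituted carbon at carbon path, and O1-C3 stands at 31% of its change in bond order. O1-C3 and C8-C2 are about equally far along at the transition state of the substituted carbon at carbon path.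

Does the overall progress separate the two saddle points? The mean share of their change in bond order that the two forming bonds have made at the transition state of the substituted carbon at oxygen path, 30%, and that at the transition state of the substituted carbon at carbon path, 30%, are about the same. And where do they sit along the way from reactants to product? The transition state is early in both paths. One measure remains for how evenly each pair of bonds is being made, the synchronicity. The synchronicity at the transition state of the substituted carbon at carbon path, 0.97, is larger than that at the transition state of the substituted carbon at oxygen path, 0.83.

What of the far end of each path, the two products? The reaction energy in electronic energy between the separate, relaxed molecules of the two sides at ωB97M-V/def2-TZVP//B3LYP-D3(BJ)/def2-SVP in the gas phase on the substituted carbon at oxygen path, -52.0 kcal/mol, and that on the substituted carbon at carbon path, -51.9 kcal/mol, are about the same.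

A sceptic's last question concerns the level that supplied the geometries: what do the two barriers come to there? The barrier in electronic energy above the separated molecules at B3LYP-D3(BJ)/def2-SVP in the gas phase on the substituted carbon at oxygen path, 5.6 kcal/mol, and that on the substituted carbon at carbon path, 5.4 kcal/mol, are about the same.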